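`[H]/N=[C:1](/C)[N:2](C)O.C[CH2:4]C`

The bonds to make and break lie among C1, N2, C4 and H4 in `[H]/N=[C:1](/C)[N:2](C)O.C[CH2:4]C>>[H]/N=[C:1](/C)[CH:4](C)C.C[NH:2]O`. The steps of one class all share one pattern of changing bonds between the same elements; in this step a carbon-carbon bond forms, a hydrogen-nitrogen bond forms, a carbon-hydrogen bond breaks and a carbon-nitrogen bond breaks; the members are steps that start from two molecules, taken from a public data set and computed anew. Of a structure only the changing bonds, and which of them have an atom in common, decide on membership; 10 non-hydrogen atoms is the largest member's size.

Which groups sit at C1 and N2? C1 carries a methyl group, a double bond to a nitrogen that bears one hydrogen, and a single bond to N2. N2 carries a methyl group and a hydroxyl group beside that bond to C1.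

What does propane bring? C4 is its central carbon, bonded to two methyl groups and two hydrogens, and H4 is one of those hydrogens.

Which bonds are lost and which are new? C4-H4 breaks, and N2-C1 breaks. C4-C1 forms, and H4-N2 forms. Each new bond joins an atom of one molecule to an atom of the other.

Where do the changes meet? At the saddle point the reacting atoms C1, N2, H4 and C4 form a ring of four atoms.

What is new in the products? C1 now bears an isopropyl group through C4. N2 now bears the former H4 and belongs to methylhydroxylamine, a separate molecule.

In this class two molecules meet at the saddle point; its barriers here are measured from the separated molecules, at B3LYP-D3(BJ)/def2-SVP, on that level's own geometries and harmonic frequencies, each gas ideal at 1 atm, 298.15 K. The Gibbs free energy of activation is the electronic barrier plus the changes in zero-point energy and thermal enthalpy, plus the entropy term, which is minus the temperature times the change in entropy. A correction of +9.2 kcal/mol leads from this step's barrier of 80.2 kcal/mol in electronic energy to 89.4 kcal/mol in free energy. Two molecules become one unit at the saddle point, so free motion turns into vibration: the entropy term alone comes to +12.2 kcal/mol. The class is counted over 130 steps: their median correction is +9.7 kcal/mol, and four in five of them fall between +8.3 kcal/mol and +11.2 kcal/mol; the step told here lies inside that range. To estimate a further step of this class, add 9.7 kcal/mol to its electronic barrier and expect to be within 1.5 kcal/mol, as for at least four in five counted steps. Here: 89.9 kcal/mol by the sum, 89.4 kcal/mol by the calculation: 0.5 kcal/mol apart, inside the margin.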